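Study notes, reading the two partners as drawn. In `CN(C)[CH:6]=[CH2:4]` the reacting atoms are C6 and C4, joined by a double bond; C6 carries a dimethylamino group and one hydrogen, and C4 is a methylene end with two hydrogens. In `[CH:2]#[N+:5][CH2-:8]` the reacting ends are C2 and C8, with N5 between them: C2 has one hydrogen and a triple bond to N5, C8 has two hydrogens and the formal negative charge, and N5 has the formal positive charge. Both ends of that three-atom chain bear hydrogens alone, so the one group beyond hydrogen at the reacting atoms is the dimethylamino group on C6.

The whole step: `[CH:2]#[N+:5][CH2-:8].CN(C)[CH:6]=[CH2:4]>>CN(C)[C@@H:6]1[CH:2]=[N:5][CH2:8][CH2:4]1`.

The step drawn here, read from left to right, is a 1,3-dipolar cycloaddition of a nitrile ylide to an alkene.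

Two bonds form, C2-C6 and C8-C4. C2, the end with the triple bond, bonds to C6, the carbon with the amino group, and C8, the end with the negative charge, bonds to C4, the methylene end. C6-C4 drops to a single bond. Every heavy atom of both partners ends up in the product, nothing leaves, and each hydrogen stays on its carbon. The dimethylamino nitrogen gains and loses no bond, and its two methyl groups are untouched as drawn.

New in the product is a five-membered ring of C6, C2, N5, C8 and C4: three atoms from the chain, two from the alkene. The ring is neutral as drawn, with a double bond between C2 and N5. C6 is now a drawn stereocentre, bearing the dimethylamino group and one hydrogen between C2 and C4, while C8 and C4 are ring methylene carbons.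

Both barriers count from the separated molecules, at B3LYP-D3(BJ)/def2-SVP, with geometries and harmonic frequencies of that level, as ideal gases at 298.15 K and 1 atm each; in this class two molecules meet at the saddle point. The Gibbs free energy of activation is the electronic barrier plus the changes in zero-point energy and thermal enthalpy, plus the entropy term, which is minus the temperature times the change in entropy. A correction of +13.5 kcal/mol leads from 5.9 kcal/mol in electronic energy to 19.4 kcal/mol in free energy. By itself the entropy term is +12.5 kcal/mol: two molecules that moved freely are one unit at the saddle point, and that motion is now vibration. Four in five of 104 counted reactions of the class show a correction from +12.6 kcal/mol to +13.8 kcal/mol, median +13.2 kcal/mol; here it lies inside that range. Adding 13.2 kcal/mol to the electronic barrier of each of these reactions gave the one in free energy to within 0.6 kcal/mol in at least four cases in five: the margin to keep. Here: 19.1 kcal/mol by the sum, 19.4 kcal/mol by the calculation: 0.3 kcal/mol apart, inside the margin.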